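`CC(C)/[CH:1]=[S+:2]/[O-:9].CC(C)(C)[C:8]#[CH:6]>>CC(C)[C@H:1]1[S:2][O:9][CH:6]=[C:8]1C(C)(C)C`

`CC(C)/[CH:1]=[S+:2]/[O-:9].N#Cc1cccc([C:8]#[CH:6])c1>>CC(C)[C@H:1]1[S:2][O:9][CH:6]=[C:8]1c1cccc(C#N)c1`

The pair shown is made of two reactions of a single class: from left to right as drawn, a 1,3-dipolar cycloaddition of a sulfine (a thiocarbonyl oxide) to an alkyne each time.

The tert-butyl member and the 3-cyanophenyl member differ in one group, the group on C8. On the left-hand side of each reaction stand two molecules. One is the sulfine, which has an isopropyl group on C1, a double bond C1-S2, a formal positive charge on S2 and a formal negative charge on O9. The other is a terminal alkyne, with the triple bond C8-C6 and a hydrogen on C6. On the right-hand side of each reaction stands one neutral molecule, a ring of five atoms running C1, S2, O9, C6, C8 and back to C1. Two bonds are new on the right-hand side: C1-C8 forms between the sulfine carbon and the inner alkyne carbon, and O9-C6 forms between the sulfine oxygen and the terminal alkyne carbon. C1-S2 drops to a single bond. C8-C6, a triple bond on the left-hand side, is a double bond in the ring. The formal charges on S2 and O9 are gone. The varied group is bonded directly to C8, an atom whose bonds change, as a substituent of the alkyne on the left-hand side and of the ring on the right-hand side. In the tert-butyl member, the quaternary carbon of the tert-butyl group is the atom bonded to C8. In the 3-cyanophenyl member, a carbon of a benzene ring is the atom bonded to C8, and the cyano group sits on the meta position of that benzene ring, away from C8.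

A reaction energy is, for both members, the difference between the separate, relaxed molecules of the two sides, left-hand side subtracted from right-hand side; which member has the lower, that is the more negative, reaction energy is said only for differences above 1.0 kcal/mol; the same structures, those optimised in the gas phase, are used in both media; only the medium changes; the reaction energies stay electronic and at B3LYP-D3(BJ)/def2-SVP. In the gas phase the reaction energy of the tert-butyl member is -62.8 kcal/mol and that of the 3-cyanophenyl member -66.7 kcal/mol; the 3-cyanophenyl member's reaction energy is the lower of the two, by 3.9 kcal/mol. Taken in a conductor-like polarizable continuum model of acetonitrile, the reaction energy is -58.0 kcal/mol in the tert-butyl member's case and -62.5 kcal/mol in the 3-cyanophenyl member's; the 3-cyanophenyl member's reaction energy is the lower of the two, by 4.5 kcal/mol. Subtracting the tert-butyl member's reaction energy from the 3-cyanophenyl member's gives the energy of a formal exchange: the 3-cyanophenyl member's reaction forwards, the tert-butyl member's backwards. From the gas phase to the conductor-like model of acetonitrile, +4.8 kcal/mol is the shift of the tert-butyl member's reaction energy and +4.2 kcal/mol that of the 3-cyanophenyl member's; the difference between the two changes by 0.6 kcal/mol, from -3.9 kcal/mol to -4.5 kcal/mol. Within the class (566 counted pairs from 461 reactions), signs aside, the median is 4.7 kcal/mol for a reaction energy's shift and 0.5 kcal/mol for a difference's change, and 1.0 kcal/mol bounds the change in eight pairs out of ten; 435 pairs can be ranked in the gas phase, and in the conductor-like model of acetonitrile the ranking is unchanged in 411, reversed in 1 and lost, as too close, in 23; this pair is part of that count. In the case of one more pair from this class, the difference in the gas phase is kept as the estimate in the conductor-like model of acetonitrile, with 1.0 kcal/mol either way covering eight cases out of ten; in 411 of the 435 ranked pairs the lower member stays the same; for a single reaction energy the median shift is 4.7 kcal/mol, two times the difference's 0.5 kcal/mol or more; the counts compare one setting with the other and give no verdict on the continuum model. The rule, applied to this pair, misses by 0.6 kcal/mol, within the 1.0 kcal/mol allowed; the 3-cyanophenyl member stays the lower member, in the gas phase and in the conductor-like model of acetonitrile.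

How often such an estimate holds was counted on some computed cases of the class; for further cases it may hold less often.

Oxidised sulfur needs a larger basis than def2-SVP. The gas-phase reaction energies are better taken from ωB97M-V/def2-TZVP, which on the same geometries gives -49.6 kcal/mol for the tert-butyl member and -53.1 kcal/mol for the 3-cyanophenyl member.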